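Which bonds change in `N[CH:1]=[O:4].C=[CH:8]CCNC>>C=[C:8](CCNC)[CH:1](N)[OH:4]`, and what do I allow for on the barrier of a step of this kind?

C1-C8 and O4-H8 have to be made, C8-H8 has to be broken, and C1-O4 drops to a single bond. What is called its class here: steps of two public data sets, computed anew, whose bonds form, break and change in order between the same elements and in the same pattern as this one's.

Take the two molecules in turn. The one that holds C1 is formamide: C1 carries one hydrogen and an amino group, and it is joined to O4 by a double bond. The other molecule is an open chain with no ring in it. At one end is a terminal methylene, joined by a double bond to C8. C8 bears H8 and a chain of two methylene groups, and that chain ends at a secondary amine nitrogen with a methyl group on it. Neither molecule carries a formal charge.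

The reacting carbon of the chain molecule is therefore C8, the inner carbon of the double bond. The terminal methylene is a bystander as drawn: its double bond to C8 stands on both sides of the arrow. The amine nitrogen and its methyl group also stand unchanged on both sides, and so does the amino group on C1. H8 passes from C8 to O4 in the same step that joins C1 to C8. At the saddle point the reacting atoms C1, O4, H8 and C8 form a ring of four atoms.

In the product, C8 bears C1 in place of H8. C1 is now a saturated carbon with its hydrogen, the amino group, C8 and a hydroxyl oxygen, O4, which bears the former H8.

Geometries from B3LYP-D3(BJ)/def2-SVP; on them electronic energies in the gas phase, barriers from the separated molecules. At M06-2X/def2-TZVP this step's barrier is 73.2 kcal/mol, at ωB97M-V/def2-TZVP 73.9 kcal/mol: a move by +0.7 kcal/mol. The class's own record, 89 steps computed alike: a median move of +0.6 kcal/mol, eight of ten from -0.9 kcal/mol to +1.2 kcal/mol: this step lies inside that span. For a next step of this class computed alike: add the class's median to the barrier at M06-2X/def2-TZVP and allow for 1.5 kcal/mol: in eight of ten or more of these steps the sum lay that near the barrier at ωB97M-V/def2-TZVP. This step's own sum, 73.8 kcal/mol, misses its barrier at ωB97M-V/def2-TZVP by 0.1 kcal/mol: within the allowance; without the median added the miss is 0.7 kcal/mol; this step is one of the 89 steps counted.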